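Start with what the drawing alone allows. In `C/[CH:9]=[C:5](/C)[C:1](C)(C)[CH:8]=O` the atom C1 is a quaternary carbon: it carries two methyl groups, the aldehyde carbon C8 and the alkene carbon C5. C5 bears a methyl group of its own and is double-bonded to C9, which holds one hydrogen and one methyl group. In `C[C@H:9]([CH:8]=O)[C:5](C)=[C:1](C)C` the aldehyde group sits on C9. The formyl carbon has therefore moved from one end of the three-carbon unit C1, C5, C9 to the other end.

The list of changes can be read off the two structures. C1-C8 breaks. C8-C9 forms. C1-C5 rises to a double bond, and C5-C9 drops to a single bond. The reacting atoms C1, C5, C9 and C8 form a ring of four atoms at the transition state.

A drawing gives no distances and no energies, so several things remain open. Where do C8 and its two partners stand along the way? How high is the climb? Where on the path does the transition state lie? Does the change happen in one stage or in several?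

Two conventions must be fixed before any number can be trusted. For energies, the level is B3LYP-D3(BJ)/def2-SVP in the gas phase and the energies are given in electronic energy, unless something else is named; a barrier is counted from the minimum at the reactant end of the path. For bonding, by bond order is meant the Wiberg bond order in the IAO basis.

Now to the path itself, beginning at the reactant end. The thing to watch is the migrating carbon C8: how long is its bond to C1, and how close has it come to C9? In the calculation, at 26% of the stretch of the path in which the bonds change the electronic energy at B3LYP-D3(BJ)/def2-SVP in the gas phase is 35.3 kcal/mol above the minimum at the reactant end of the path, with C8-C9 at 2.23 Å (bond order 0.19), C1-C8 at 1.75 Å (0.73).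

The next thing a doubter wants is the location of the top. On that count, the transition state comes at 46% of the stretch of the path in which the bonds change. Asked how this position ranks, judged by how far the bond changes have come, the transition state is central.

What of the two bonds of C8, each taken by itself? For the one being made, C8-C9 is half changed at 50% of the stretch of the path in which the bonds change; for the one being given up, C1-C8 is half changed at 43% of that stretch. As to the overall form of the change, along the path the bonds change in one stage.

Then the height. The saddle point stands at a barrier of 47.9 kcal/mol in electronic energy above the minimum at the reactant end of the path at B3LYP-D3(BJ)/def2-SVP in the gas phase. Does a second functional on the same geometry give another figure? The single-point energy yields a barrier of 49.6 kcal/mol in electronic energy above the minimum at the reactant end of the path at ωB97M-V/def2-TZVP//B3LYP-D3(BJ)/def2-SVP in the gas phase.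

What remains is the product end of the path. There the question is what distance now separates C8 from its old partner C1, and what the bond to C9 looks like. The computed path shows that at 98% of the stretch of the path in which the bonds change the electronic energy at B3LYP-D3(BJ)/def2-SVP in the gas phase is 18.0 kcal/mol above the minimum at the reactant end of the path, with C8-C9 at 1.56 Å (bond order 0.92), C1-C8 at 2.53 Å (0.07).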